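`COC(=O)C[n:6]1[n:4][c:8](-c2ccccc2)[o:2][c:3]1=O`

C8-O2 and N6-C3 are the two bonds that have to break in `COC(=O)C[n:6]1[n:4][c:8](-c2ccccc2)[o:2][c:3]1=O>>COC(=O)C[N-:6][N+:4]#[C:8]c1ccccc1.O=[C:3]=[O:2]`, and no bond has to form between atoms that stood apart.

The step drawn here, read from left to right, is a loss of carbon dioxide from a 1,3,4-oxadiazol-2(3H)-one to a nitrile imine.

What is the molecule on the left? It is a single five-membered ring, with its atoms in the order N6, N4, C8, O2, C3 and back to N6. C3 is a carbonyl carbon: beyond its ring bonds to O2 and N6, it carries a doubly bonded oxygen outside the ring. N4 and C8 share a double bond in this drawing.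

What sits on the ring? N6 bears a methylene group, and that methylene carries a methyl ester. C8 bears a phenyl group.

What stands on the right? There are two molecules. The larger is an open chain, with the ester-bearing methylene on N6, then N4, then C8, and the phenyl group at the far end on C8. The smaller is carbon dioxide, built from C3, O2 and the carbonyl oxygen of the ring.

What becomes of the reacting atoms? C8 parts from O2, and C8-N4 rises to a triple bond, with N4 drawn with a formal positive charge. C3 parts from N6, and C3-O2 rises to a double bond, which leaves C3 with two double bonds to oxygen. N6 is drawn with two bonds, one to the methylene and one to N4, and with a formal negative charge.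

A reaction energy is the difference between the separate, relaxed molecules of the two sides; one set of geometries, optimised at B3LYP-D3(BJ)/def2-SVP, serves both levels; the comparison is of electronic energies in the gas phase. This step's reaction energy is 42.4 kcal/mol at B3LYP/def2-SVP and 46.5 kcal/mol at B3LYP-D3(BJ)/def2-SVP: the reaction energy shifts by +4.1 kcal/mol. Over 111 counted steps of this class, the median shift is +4.6 kcal/mol, with eight of ten between +3.9 kcal/mol and +5.1 kcal/mol; among those counted, this step lies inside that span. As to a further step of the class, add 4.6 kcal/mol to the value at B3LYP/def2-SVP, and the result estimates its reaction energy at B3LYP-D3(BJ)/def2-SVP, with a margin of 0.7 kcal/mol, as far as that span reaches from the median; that margin is on the change of level alone. Worked on this step, 42.4 kcal/mol plus 4.6 kcal/mol makes 47.0 kcal/mol; at B3LYP-D3(BJ)/def2-SVP the calculation gives 46.5 kcal/mol, a gap of 0.5 kcal/mol, inside the margin.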